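Which bonds have to change in `FC(F)(F)[C:8]([CH:6]=[CH2:4])=[CH2:2].N#C[C:5]#[C:7]C#N>>N#C[C:5]1=[C:7](C#N)[CH2:2][C:8](C(F)(F)F)=[CH:6][CH2:4]1`, and what barrier does the calculation give for this step?

Two bonds have to be made, C4-C5 and C2-C7, and what gives way for them are multiple bonds, each losing one order.

As drawn, from left to right, this step is a Diels-Alder reaction with an alkyne as the dienophile.

The molecule on the left, `[CH2:4]=[CH:6][C:8](=[CH2:2])C(F)(F)F`, is the diene: a chain of four carbons, C2, C8, C6 and C4, with the double bonds C8-C2 and C4-C6 and the single bond C6-C8 between them. C2 and C4 are its methylene ends. C6 bears one hydrogen, and C8 carries the trifluoromethyl group, so the one substituent of the diene stands on an inner carbon, with C2 beside that carbon and C4 beside C6.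

The other molecule, `N#C[C:5]#[C:7]C#N`, is the alkyne: C5 and C7 are joined by a triple bond, and each bears a cyano group.

Each end of the diene meets one alkyne carbon: C4 takes C5, and C2 takes C7. In the same step C5-C7 drops to a double bond, C4-C6 drops to a single bond, C8-C2 drops to a single bond, and C6-C8 rises to a double bond. The three carbon-fluorine bonds and both cyano groups stand unchanged in the drawing.

What is new in the product, `N#CC1=C(C#N)CC(C(F)(F)F)=CC1`, is a ring of six carbons. It holds two double bonds, one bearing the two cyano groups and the other the trifluoromethyl group, and the two methylene groups separate them.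

Counted from the separated molecules: electronic energies, gas phase, geometries from B3LYP-D3(BJ)/def2-SVP throughout.

+1.5 kcal/mol: by so much this step's barrier moves from B3LYP-D3(BJ)/def2-SVP, 12.1 kcal/mol, to B3LYP-D3(BJ)/def2-TZVP, 13.6 kcal/mol.

In its class, 78 steps computed alike, the same change comes to +2.5 kcal/mol in the median and to between +1.6 kcal/mol and +3.1 kcal/mol in eight of ten: this step lies under the lower end of that span.

Add the class's median to a barrier at B3LYP-D3(BJ)/def2-SVP: in eight of ten or more of these steps the sum lay within 0.9 kcal/mol of the barrier at B3LYP-D3(BJ)/def2-TZVP; on a next step of the class allow for as much.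

On this step itself 12.1 kcal/mol with the median added gives 14.6 kcal/mol, 1.0 kcal/mol from the 13.6 kcal/mol at B3LYP-D3(BJ)/def2-TZVP: outside that allowance.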